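Student: In the drawn reaction `FC(F)(F)c1ccc([N:1]=[N+:2]=[N-:7])cc1.C1CC1[CH:3]=[CH2:9]>>FC(F)(F)c1ccc([N:1]2[N:2]=[N:7][C@@H:3](C3CC3)[CH2:9]2)cc1`, is it the central nitrogen of the azide group whose charge changes most on the way to the transition state?

Tutor: An aryl azide with a trifluoromethyl group on its benzene ring meets an alkene that bears a cyclopropyl group. N1-C9 forms and N7-C3 forms, and a ring of five atoms closes. To name the two molecules, partner A is `[N-:7]=[N+:2]=[N:1]c1ccc(C(F)(F)F)cc1`, which bears N1, N2 and N7, and partner B is `[CH2:9]=[CH:3]C1CC1`, which bears C3 and C9. Where the path starts, the reactant end of the path is one complex in which the two partners lie side by side.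

Atom by atom, the IAO charge, at B3LYP-D3(BJ)/def2-SVP, in e at the reactant end of the path, then at the transition state, then at the product end: N1 -0.25, -0.17, -0.06; N2 0.34, 0.17, -0.02; N7 -0.16, -0.15, -0.18; C9 -0.31, -0.24, -0.18; C3 -0.12, -0.12, -0.03.

N2 is the central nitrogen of the azide group, drawn with a formal positive charge between N1 and N7, and in the calculation the largest shift toward negative charge among the labelled atoms on the way to the transition state is N2's: 0.17 e. The larger part of the shift in charge on the labelled atoms takes place after the transition state. The alkene carbons C3 and C9 belong to the molecule with the cyclopropyl group, and partner B as a whole bears a net charge of +0.11 e at the transition state: it has given up that much negative charge to the other partner.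

The Wiberg bond orders (IAO basis, at B3LYP-D3(BJ)/def2-SVP) of the bonds that change, again at the reactant end of the path, the transition state and the product end: N1-C9 0.00, 0.33, 0.97; N7-C3 0.00, 0.36, 0.97; N1-N2 1.50, 1.37, 1.13; C9-C3 1.94, 1.53, 0.98; N7-N2 2.33, 2.09, 1.82.

N7 is the terminal nitrogen of the azide group and C3 is the alkene carbon next to the cyclopropyl ring; N7-C3 makes up 60% of the stretching of the two forming bonds in the transition state's imaginary mode (356i cm-1): the largest share. Reactant end of the path, transition state, product end: in that order, the sum of the Wiberg orders of the changing bonds that end at one atom: N2 (N1-N2 and N7-N2): 3.83, 3.46, 2.95, the transition state's neither the lowest nor the highest of the three by as much as 0.10.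

For the closing of the ring through N1-C9 and N7-C3 the calculation gives a barrier of 20.3 kcal/mol in electronic energy above the separated molecules at ωB97M-V/def2-TZVP//B3LYP-D3(BJ)/def2-SVP in the gas phase.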